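In `Clc1cccc([C:7]#[N+:6][O-:8])c1` the carbon C7 carries the chlorophenyl ring and is drawn with a triple bond to N6, which bears a formal positive charge and is joined to the negatively charged O8. In `CC/[CH:2]=[CH:1]/C=O` the double bond C1-C2 has an aldehyde group on C1 and an ethyl group on C2, the two groups lying trans across it. The product `CC[C@H:2]1[O:8][N:6]=[C:7](c2cccc(Cl)c2)[C@@H:1]1C=O` contains a ring of five atoms, made of C7, N6, O8, C2 and C1. Two bonds form: C7-C1 is a new bond between the aryl-bearing carbon and the aldehyde-bearing carbon, and O8-C2 is a new bond between the oxygen and the ethyl-bearing carbon. As drawn, C7-N6 drops to a double bond and C1-C2 drops to a single bond. The formal charges on N6 and O8 are gone in the product, and both C1 and C2 become stereocentres. The reacting atoms form a ring of five atoms at the transition state, and there the aldehyde carbonyl group is s-trans to the C1-C2 double bond.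

Several things are open. Does the path run through one stage or through several? Where on the path does the transition state lie? How far have the two new bonds come there, and how high is the barrier?

To follow the bonds a measure is needed: bond orders are Wiberg bond orders in the IAO basis and charges are IAO charges. For the energies, the level is B3LYP-D3(BJ)/def2-SVP in the gas phase and the energies are given in electronic energy, unless something else is named; a barrier is counted from the complex of the two partners.

The walk starts at the reactant end, where the thing to look at is the separation of C7 from C1 and of O8 from C2. 2% into the stretch of the path in which the bonds change, the electronic energy at B3LYP-D3(BJ)/def2-SVP in the gas phase stands at 8.2 kcal/mol above the complex of the two partners; C7-C1 is 2.64 Å long (bond order 0.04), O8-C2 is 2.55 Å long (0.06).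

As to the form of the profile, the path has a single stage. The next thing to locate is the top of the profile, and the transition state lies at 39% of the stretch of the path in which the bonds change. By the progress of the bonds, judged by how far the bond changes have come, the transition state is early. Which of the two new bonds has come further at that place? The computed bond orders say that at the transition state, C7-C1 and O8-C2 are about equally far along. The height of the saddle point comes out as a barrier of 15.3 kcal/mol in electronic energy above the complex of the two partners at B3LYP-D3(BJ)/def2-SVP in the gas phase. A single-point energy on the same geometry yields a barrier of 17.3 kcal/mol in electronic energy above the complex of the two partners at ωB97M-V/def2-TZVP//B3LYP-D3(BJ)/def2-SVP in the gas phase.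

Beyond the saddle point each new bond can be followed to the midpoint of its own change. In the calculation C7-C1 reaches half of its change at 54% of the stretch of the path in which the bonds change, and O8-C2 reaches half of its change at 56% of that stretch.

What remains is the product end, where the two contacts are to be read as bonds of the closed ring. 99% into the stretch of the path in which the bonds change, the electronic energy at B3LYP-D3(BJ)/def2-SVP in the gas phase stands at 22.6 kcal/mol below the complex of the two partners; C7-C1 is 1.61 Å long (bond order 0.92), O8-C2 is 1.58 Å long (0.84).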